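`N#CC[C:2]1=[CH:5]CCCC1.C[C:7](=[O:4])[O:1][OH:3]>>N#CC[C@@:2]12CCCC[C@@H:5]1[O:3]2.C[C:7]([OH:4])=[O:1]`

`FC(F)(F)[C:2]1=[CH:5]CCCC1.C[C:7](=[O:4])[O:1][OH:3]>>FC(F)(F)[C@@:2]12CCCC[C@@H:5]1[O:3]2.C[C:7]([OH:4])=[O:1]`

One class holds both reactions shown: taken from left to right as drawn, either one is an epoxidation of an alkene by a peracid (the Prilezhaev reaction).

One group is exchanged between the two structures: the cyanomethyl member has a cyanomethyl group on C2 of the cyclohexene, and the trifluoromethyl member has a trifluoromethyl group there. On the left-hand side of each reaction stand that substituted cyclohexene, with its double bond between C2 and C5, and peracetic acid, whose chain runs from the carbonyl carbon C7, double-bonded to O4, through O1 to O3, which carries H3. On the right-hand side of each stand an epoxide and acetic acid. Three bonds are new on the right in both members: C2-O3 and C5-O3, which close a three-membered ring of C2, C5 and O3, and H3-O4, which puts the hydrogen on O4. Two bonds are gone: O3-H3 and O3-O1. C2-C5 drops to a single bond, O1-C7 rises to a double bond, and C7-O4 drops to a single bond. The exchanged group sits directly on C2 on both sides, on an alkene carbon at the left and on an epoxide carbon at the right, and C5, which carries a hydrogen, is the neighbouring ring atom. In the cyanomethyl member a methylene carbon is bonded to C2 and carries the cyano group; in the trifluoromethyl member the group's carbon is bonded to C2 and carries three fluorine atoms.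

Neither the kind of energy nor the medium changes: each number is an electronic reaction energy in the gas phase; lower means more negative or less positive, and a lower member is named only where the two differ by more than 1.0 kcal/mol; the structures of reactants and products were optimised once, at B3LYP-D3(BJ)/def2-SVP, and both levels use them; one definition serves both members: right-hand side less left-hand side, taken between the separate, relaxed molecules of the two sides. At M06-2X/def2-TZVP, -55.1 kcal/mol is computed as the reaction energy of the cyanomethyl member, -53.3 kcal/mol as that of the trifluoromethyl member: the cyanomethyl member is lower in reaction energy by 1.8 kcal/mol. At ωB97M-V/def2-TZVP the cyanomethyl member shows a reaction energy of -52.6 kcal/mol, the trifluoromethyl member one of -50.5 kcal/mol, so that the cyanomethyl member lies 2.1 kcal/mol lower. Subtracting the cyanomethyl member's reaction energy from the trifluoromethyl member's gives the energy of a formal exchange: the trifluoromethyl member's reaction forwards, the cyanomethyl member's backwards. The shifts from M06-2X/def2-TZVP to ωB97M-V/def2-TZVP are +2.5 kcal/mol (the cyanomethyl member) and +2.8 kcal/mol (the trifluoromethyl member); with its sign, the difference is +1.8 kcal/mol before and +2.1 kcal/mol after the change, 0.3 kcal/mol apart. In this class, where 756 pairs of 492 reactions are counted, by size, reaction energies shift by 3.1 kcal/mol in the median and differences change by 0.2 kcal/mol; eight in ten differences change by no more than 0.4 kcal/mol; ranking is possible at M06-2X/def2-TZVP for 420 pairs: at ωB97M-V/def2-TZVP the ranking comes out the same in 391, opposite in none, too close to call in 29; the pairs counted for the class include this pair. In the case of one more pair from this class, the difference at ωB97M-V/def2-TZVP can be put equal to the one at M06-2X/def2-TZVP, a rule that is off by 0.4 kcal/mol or less eight times out of ten; of the 420 ranked pairs the ranking survives in 391; one reaction energy alone shifts by 3.1 kcal/mol in the median, at least double the 0.2 kcal/mol of a difference; what is measured is the change of level, not the error of either level. In this pair the difference changes by 0.3 kcal/mol, within the rule's 0.4 kcal/mol; the ranking is the same both times: the cyanomethyl member lies lower at M06-2X/def2-TZVP and at ωB97M-V/def2-TZVP.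

How often such an estimate holds was counted on some computed cases of the class; for further cases it may hold less often.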